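The step joins a carboxylic acid to an enol whose hydroxyl-bearing carbon also carries an amino group: `C[C:4](=O)[OH:8].N[C:9](O)=[CH2:7]>>C[C:4](=O)[CH2:7][C:9](N)(O)[OH:8]`. The bonds that change in this step: a carbon-carbon bond forms, a carbon-oxygen bond forms, a carbon-oxygen bond breaks and a carbon-carbon double bond becomes a single bond; the members of its class, steps that start from two molecules, drawn from a public data set and recomputed here, share this pattern. Of a structure only the changing bonds, and which of them have an atom in common, decide on membership; 10 non-hydrogen atoms is the largest member's size. Both reactants are drawn neutral and open-chain. Acetic acid supplies the reacting carbon C4, which carries a methyl group and a carbonyl oxygen, and the hydroxyl oxygen O8 bonded to it. In the enol a methylene end, C7, is doubly bonded to C9, the carbon with the amino and hydroxyl groups. C4-C7 forms between the carboxyl carbon and the methylene end, and O8-C9 forms between the acid's hydroxyl oxygen and the substituted enol carbon. C4-O8 breaks, and C9-C7 drops to a single bond. At the saddle point the reacting atoms C4, C7, C9 and O8 form a ring of four atoms. The product is a ketone at C4, with the methylene carbon C7 as the new link to C9, and C9 now bears the amino group and two hydroxyl groups, one of them O8 with its hydrogen. On geometries from B3LYP-D3(BJ)/def2-SVP throughout: electronic energies in the gas phase, with barriers from the separated molecules. Between B3LYP/def2-SVP and B3LYP-D3(BJ)/def2-SVP this step's barrier moves by -5.7 kcal/mol: from 42.9 kcal/mol to 37.2 kcal/mol. The class's own record, 179 steps computed alike: a median move of -6.4 kcal/mol, eight of ten from -8.1 kcal/mol to -5.2 kcal/mol: this step lies inside that span. For a next step computed alike expect the barrier at B3LYP-D3(BJ)/def2-SVP within 1.7 kcal/mol of its barrier at B3LYP/def2-SVP plus the class's median: the sum lay that near in eight of ten or more of the steps counted. If nothing is added, this step's barrier at B3LYP/def2-SVP is 5.7 kcal/mol off the one at B3LYP-D3(BJ)/def2-SVP; once the median is added the distance is 0.7 kcal/mol (the sum: 36.5 kcal/mol): within the allowance. This step is one of the 179 steps counted.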